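The bonds to make and break are read from `C1COC([C:4]2=[CH:9][C@H:3]([SiH3:5])[CH:8]=[CH:1]2)O1>>C1COC([C:4]2=[CH:1][C@@H:8]([SiH3:5])[CH:3]=[CH:9]2)O1`. Si5-C8 forms. Si5-C3 breaks. As drawn, from left to right, this step is a [1,5]-sigmatropic shift of a silyl group around a cyclopentadiene ring.

The reactant has a carbocyclic ring of five atoms: C1, C3, C4, C8 and C9. Its two double bonds are C4-C9 and C8-C1, and the ring bond between C1 and C4 links them into a diene. C3 is the one saturated carbon of this ring. It carries the silyl group through Si5, along with one hydrogen, and it is a stereocentre as drawn. Its ring neighbours are C8 and C9, and each of these carries one hydrogen, as does C1. C4 carries no hydrogen. Its substituent is a cyclic acetal, a saturated five-membered ring of two oxygens and three carbons, attached through the carbon that stands between the two oxygens.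

Silicon leaves C3 and binds to its neighbour C8, still carrying its three hydrogens. In the same step, C8-C1 drops to a single bond, C3-C9 rises to a double bond, C4-C9 drops to a single bond and C1-C4 rises to a double bond.

The product is an isomer of the reactant, with its new ring double bonds at C3-C9 and C1-C4. C8 is now the saturated ring carbon and a stereocentre as drawn, bearing the silyl group and one hydrogen, while C3 now bears one hydrogen.

Barriers from the reactant at its lowest located minimum, in electronic energy, in the gas phase, on geometries optimised at B3LYP-D3(BJ)/def2-SVP. From B3LYP-D3(BJ)/def2-SVP to B3LYP-D3(BJ)/def2-TZVP this step's barrier goes from 14.9 kcal/mol to 14.8 kcal/mol: by -0.1 kcal/mol. In its class, 212 steps computed alike, the same change comes to -0.1 kcal/mol in the median and to between -0.5 kcal/mol and +0.3 kcal/mol in eight of ten: this step lies inside that span. A small median move, -0.1 kcal/mol: on a next step of this class computed alike allow for 0.4 kcal/mol around the barrier at B3LYP-D3(BJ)/def2-SVP with the median added: so near the sum came to the barrier at B3LYP-D3(BJ)/def2-TZVP in eight of ten or more of these steps. Held against this step: the sum, 14.8 kcal/mol, lies 0.0 kcal/mol from the barrier at B3LYP-D3(BJ)/def2-TZVP, 14.8 kcal/mol: inside the allowance.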